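`[H]/N=[C:5](N)\[CH:1]=[N:4]\[H]`

As drawn, the reactant has C5 bearing an amino group and an imino group, joined by a single bond to C1. C1 bears one hydrogen and is joined by a double bond to N4, which carries a hydrogen of its own. Both carbon atoms thus carry a carbon-nitrogen double bond, and N4 is linked to C5 only through C1. The reaction is `[H]/N=[C:5](N)\[CH:1]=[N:4]\[H]>>[H]/N=[C:5](N)\[NH+:4]=[C-:1]\[H]`.

In the drawn product, N4 is bound to C5, keeps its hydrogen and carries a formal positive charge. C1 holds one hydrogen, a double bond to N4 and a formal negative charge. The amino and imino groups stay on C5 in both structures, and the bond between C1 and N4 is drawn double on both sides. The new bond C5-N4 forms and C5-C1 breaks in the same step.

From these structures one would expect a migration of C5 from C1 to N4 across the double bond. The forecaster pictured a bridged arrangement with C5 roughly equidistant from C1 and N4. The forecaster reasoned that the swing of the migrating carbon would tie the two bond changes to each other, and it concluded that neither bond would lead. It expected a single stage through one transition state, with no intermediate. The forecaster reasoned that the product would place a negative charge on C1 and a positive charge on N4, and it argued that such a product would lie uphill of the reactant. The forecaster also argued, mistakenly, that the product would lose the conjugation of the reactant; as drawn, the carbon-nitrogen double bonds stay conjugated through the new bond C5-N4. It concluded that the transition state would be late. The forecaster inferred its figure for the barrier from that uphill character and from the cost of the bridged arrangement.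

For the energies that appear from here on, barriers are counted from the minimum at the reactant end of the path; unless something else is named they are given in electronic energy, in the gas phase, at B3LYP-D3(BJ)/def2-SVP. For the extent of bond change, by bond order is meant the Wiberg bond order in the IAO basis. Two quantities describe each point of the path: the distance from C5 to a partner atom and the bond order of that contact.

How do the two contacts of C5 stand against each other partway along the stretch? At 49% of the stretch of the path in which the bonds change the electronic energy at B3LYP-D3(BJ)/def2-SVP in the gas phase is 82.6 kcal/mol above the minimum at the reactant end of the path, with C5-N4 at 1.56 Å (bond order 0.68), C5-C1 at 1.60 Å (0.72).

Where does the transition state lie? The transition state comes at 56% of the stretch of the path in which the bonds change. The blind forecast that the transition state would be late does not hold: judged by how far the bond changes have come, the transition state is central.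

How high is that saddle point? The calculation gives a barrier of 83.1 kcal/mol in electronic energy above the minimum at the reactant end of the path at B3LYP-D3(BJ)/def2-SVP in the gas phase. Beside it stands a barrier of 82.9 kcal/mol in electronic energy above the minimum at the reactant end of the path at ωB97M-V/def2-TZVP//B3LYP-D3(BJ)/def2-SVP in the gas phase. Regarding the height of the saddle point, the blind forecast of 65.0 kcal/mol for the barrier in electronic energy above the minimum at the reactant end of the path at B3LYP-D3(BJ)/def2-SVP in the gas phase came out 18.1 kcal/mol too low. The shape of the profile comes next: the blind forecast that the path would run in one stage holds: the path has a single stage.

Do C5-N4 and C5-C1 change in step, or one after the other? C5-N4 reaches half of its change at 36% of the stretch of the path in which the bonds change, and C5-C1 reaches half of its change at 62% of that stretch. The blind forecast that the two bonds would change together along the path does not hold: along the path C5-C1 lags behind C5-N4.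

How do the contacts of C5 stand beyond the transition state? At 99% of the stretch of the path in which the bonds change the electronic energy at B3LYP-D3(BJ)/def2-SVP in the gas phase is 62.8 kcal/mol above the minimum at the reactant end of the path, with C5-N4 at 1.45 Å (bond order 0.91), C5-C1 at 2.11 Å (0.08). At 99% of that stretch the path is not yet at its end: the energy there lies 25.8 kcal/mol above the minimum at the product end of the path. The step carries a reaction energy in electronic energy between the minima at the two ends of the path at B3LYP-D3(BJ)/def2-SVP in the gas phase that comes to 37.0 kcal/mol.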